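Reading `N#CC[C@@H:8]1[CH:2]=[CH:7][C:9]1=O>>N#CC/[CH:8]=[CH:2]\[CH:7]=[C:9]=O`, the one bond that has to break is C9-C8, between the carbonyl carbon and the saturated ring carbon, and no bond forms between atoms that were unconnected on the left. As drawn, from left to right, this step is an electrocyclic ring opening of a cyclobutenone to a vinylketene. The left side is a four-membered carbocycle carrying a ketone and one ring double bond, with a single stereocentre. The right side is an open chain with no ring, ending in a ketene. C2-C8 rises to a double bond. C7-C2 drops to a single bond. C9-C7 rises to a double bond, which leaves C9 as the middle carbon of the ketene, doubly bonded to C7 and to oxygen. C8 carries the cyanomethyl group and one hydrogen; it is the stereocentre on the left and an alkene carbon on the right, where the drawing puts the cyanomethyl group and C7 cis across C2-C8. C2 and C7 each carry one hydrogen. Throughout this class one molecule becomes another; for both reaction energies the reactant side's energy is taken off the product side's: a difference between the reactant and the product, each at its lowest located minimum; energies, geometries and harmonic frequencies alike come from B3LYP-D3(BJ)/def2-SVP, gas phase; 298.15 K, every species an ideal gas at 1 atm. This step has an electronic reaction energy of -5.6 kcal/mol; in free energy it stands at -8.6 kcal/mol: a correction of -3.0 kcal/mol. Of this correction -0.3 kcal/mol is zero-point energy and thermal enthalpy and -2.7 kcal/mol the entropy term. Over all 14,077 computed steps in which one molecule becomes another, whatever their class, none larger than 26 non-hydrogen atoms, the median correction is 0.0 kcal/mol, four in five from -1.7 kcal/mol to +2.8 kcal/mol; without a class to go by, the estimate is the electronic reaction energy itself, give or take 2.8 kcal/mol. Narrowed to this class (919 counted steps) the median correction is -1.8 kcal/mol and four in five fall between -2.7 kcal/mol and -0.9 kcal/mol; this step lies under that range. Knowing the class sharpens the estimate: take 1.8 kcal/mol off the electronic reaction energy of a further step to reach the one in free energy, margin 0.9 kcal/mol, as far as that range reaches from the median; what the margin covers is the correction's spread, not the error of a reaction energy. Here the rule by the count of molecules leaves -5.6 kcal/mol as it stands, and the calculation gives -8.6 kcal/mol: a gap of 3.0 kcal/mol, outside that rule's margin of 2.8 kcal/mol. By the class's median, -5.6 kcal/mol less 1.8 kcal/mol, the estimate for this step is -7.4 kcal/mol: a gap of 1.2 kcal/mol to the computed -8.6 kcal/mol, outside the class's margin of 0.9 kcal/mol; the nearer estimate is the class's.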